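`C/[N:9]=[N+:1](\C)[N-:8]c1ccccc1F.C[C:2]#[CH:7]`

Five atoms make up the ring I have to watch: N9, N1, N8, C2 and C7. I start from the step as drawn: `C/[N:9]=[N+:1](\C)[N-:8]c1ccccc1F.C[C:2]#[CH:7]>>C[N:9]1[N:1](C)[N:8](c2ccccc2F)[C:2](C)=[CH:7]1`. The step drawn here, read from left to right, is a 1,3-dipolar cycloaddition of an azimine to an alkyne.

I read the left side atom by atom. N9 carries a methyl group and a double bond to N1. N1 carries the second methyl group and the formal positive charge. N8 carries the formal negative charge and the fluorinated phenyl ring. The alkyne has a methyl group on C2 and a hydrogen on C7. That much is fixed.

Now the right side. Two bonds form: N9-C7 and N8-C2. So C7 meets N9, and C2 meets N8. The new ring has five members, three nitrogens in a row and two carbons. N9-N1 drops to a single bond. C7-C2 is triple on the left and double on the right. Each methyl group stays on its own atom, N8 keeps its phenyl ring, and the formal charges are gone. I commit to this map of the atoms.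

Next I need numbers, and I fix my terms for them. Barriers are counted from the complex of the two partners; unless something else is named they are given in electronic energy, in the gas phase, at B3LYP-D3(BJ)/def2-SVP. By bond order is meant the Wiberg bond order in the IAO basis, by charge the IAO charge.

Where does the transition state lie? The transition state lies at 40% of the stretch of the path in which the bonds change. Judged by how far the bond changes have come, the transition state is early.

How high is the climb to it? The climb comes out as a 20.4 kcal/mol barrier in electronic energy above the complex of the two partners at B3LYP-D3(BJ)/def2-SVP in the gas phase. Beside it stands a 22.9 kcal/mol barrier in electronic energy above the complex of the two partners at ωB97M-V/def2-TZVP//B3LYP-D3(BJ)/def2-SVP in the gas phase. The path has a single stage.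

Which lengths and bond orders do N9-C7 and N8-C2 have at the top of the climb? At 40% of the stretch of the path in which the bonds change the electronic energy at B3LYP-D3(BJ)/def2-SVP in the gas phase is 20.4 kcal/mol above the complex of the two partners, with N9-C7 at 2.01 Å (bond order 0.41), N8-C2 at 2.31 Å (0.27).

I stay with the same two bonds, N9-C7 and N8-C2, and move on along the path. At 74% of that stretch the energy is -2.1 kcal/mol, with N9-C7 at 1.59 Å (bond order 0.92), N8-C2 at 1.95 Å (0.66).

At 74% of that stretch the path is not yet at its end: the energy there lies 36.9 kcal/mol above the minimum at the product end of the path. The calculation gives a reaction energy in electronic energy between the minima at the two ends of the path at B3LYP-D3(BJ)/def2-SVP in the gas phase that comes to -39.0 kcal/mol.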